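Let us put on the board what the forecaster could see, and what it could not. It had the two drawings, the reactant `C[O:4][C@H:6](N)[N:1](O)[OH:7]` and the product `C[O:4][N:1](O)[C@H:6](N)[OH:7]`, the list of bonds that change, and the level and the medium. It had no number from the calculation.

We read the drawings ourselves. In the reactant C6 carries the methoxy oxygen O4 and an amino group, and its neighbour N1 carries two hydroxyl groups, one of them with O7. In the product the two oxygens have changed places. N1-O4 forms and C6-O7 forms. N1-O7 breaks and C6-O4 breaks. The four reacting atoms N1, O4, C6 and O7 make a ring of four at the saddle point.

Now the forecast. The forecaster reasoned that two bonds breaking and two forming in a cramped array of four small atoms should be costly. It thought that nothing in the molecule would remove that cost. The forecaster argued that the amino group on C6 could support positive charge building at that carbon, so that the bonds to carbon would be the more stretched ones and the bonds to nitrogen the tighter ones. It reasoned that N1 would still hold O7 fairly tightly, so the breaking bond should be only moderately stretched. The forming bond from C6 to O7 was expected to be still long. The forecaster reasoned that swapping an alkoxy and a hydroxy group between carbon and nitrogen should change the energy only slightly, so it expected a central transition state. From the cramped ring and the partial ionic character it guessed its barrier.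

Then we turn to the calculation, geometry first. The saddle point shows 2.12 Å for N1-O4 and 1.86 Å for C6-O7 and 2.12 Å for N1-O7 and 1.83 Å for C6-O4 at the transition state.

Lengths alone do not tell us what share of its change each bond has made, and for that we use bond orders; the bond orders are of Wiberg's kind, in the IAO basis and the charges are IAO charges, at B3LYP-D3(BJ)/def2-SVP on the data set's geometries. For the two bonds at nitrogen the calculation gives an N1-O4 bond order of 0.24 at the transition state and an N1-O7 bond order of 0.27. For the two bonds at carbon it gives a C6-O7 bond order of 0.42 and a C6-O4 bond order of 0.43. On how far the pair at nitrogen has come: N1-O4 has made 22% of its change in bond order, and N1-O7 has made 75% of its change in bond order. On the pair at carbon: C6-O7 has made 42% of its change in bond order, and C6-O4 has made 57% of its change in bond order. Over the whole ring, on average the four forming and breaking bonds stand at 49% of their change in bond order. The charges on the ring atoms come out as C6 with a charge of 0.29 e, N1 with a charge of 0.11 e and O7 with a charge of -0.67 e.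

Now we need energies, and a convention for them: the level is B3LYP-D3/TZVP in the gas phase and the energies are given in electronic energy, unless something else is named; a barrier is counted from the reactant as the data set optimised it on its own. The energies are the RGD1 data set's own, at B3LYP-D3/TZVP; the set assigned the saddle point to this reaction with a trained classifier and reports no path followed from it at a DFT level; bond orders and charges are ours, at B3LYP-D3(BJ)/def2-SVP on the data set's geometries. For the forward direction the calculation gives a barrier of 59.8 kcal/mol in electronic energy at B3LYP-D3/TZVP in the gas phase (above the reactant as the data set optimised it on its own). Between the two sides it gives a reaction energy of -2.4 kcal/mol in electronic energy at B3LYP-D3/TZVP in the gas phase (between the molecules of the two sides, each as the data set optimised it on its own). For the way back we have a 62.3 kcal/mol reverse barrier in electronic energy at B3LYP-D3/TZVP in the gas phase (above the product as the data set optimised it on its own).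

That leaves the verdicts, one guess at a time. On the breaking bond at nitrogen: the blind forecast of 1.85 Å for N1-O7 at the transition state came out 0.27 Å too short. On the forming bond at carbon: the forecast of 2.05 Å for C6-O7 came out 0.19 Å too long. On where the saddle point stands between the two sides: the blind forecast that the transition state would be central holds: the transition state is central. On the height: the blind forecast of 45.0 kcal/mol for the barrier in electronic energy at B3LYP-D3/TZVP in the gas phase (above the reactant as the data set optimised it on its own) came out 14.8 kcal/mol too low.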